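Bonds to make and break in `C[C@@H:5]([O:9]O)[C:2](N)(N)[OH:1]>>C[C@H:5]([OH:1])[C:2](N)(N)[O:9]O`: C2-O9 forms, C5-O1 forms, C2-O1 breaks, C5-O9 breaks. Sorted by what happens to the bonds, this step stands with steps that start from one molecule, from two public data sets, recomputed alike, in which likewise two carbon-oxygen bonds form and two carbon-oxygen bonds break. Of a structure only the changing bonds, and which of them have an atom in common, decide on membership; 9 non-hydrogen atoms is the largest member's size. The reactant is a small, neutral, open-chain molecule built around two neighbouring carbons, C2 and C5, joined by a single bond. C5 is a stereocentre: it bears a methyl group, one hydrogen and a hydroperoxy group attached through O9, whose terminal oxygen carries a hydrogen. C2 bears two amino groups and the hydroxyl oxygen O1, so three heteroatoms sit on that one carbon. C2 has no hydrogen, and two of its substituents are identical, so it is no stereocentre. The reacting atoms are the two carbons and the two oxygens directly attached to them, one oxygen on each carbon. At the saddle point C2, O9, C5 and O1 make up a ring of four atoms. The product is an isomer of the reactant: C5 now bears the hydroxyl group through O1, and C2 bears the hydroperoxy group through O9 beside its two amino groups. The handedness drawn at C5 in the product is the opposite of the one drawn in the reactant. On geometries from B3LYP-D3(BJ)/def2-SVP throughout: electronic energies in the gas phase, with barriers from the minimum at the reactant end of the path. This step's barrier reads 70.4 kcal/mol at M06-2X/def2-TZVP and 66.1 kcal/mol at ωB97M-V/def2-TZVP, a move by -4.3 kcal/mol. Its class, 127 steps computed alike, has a median of -5.4 kcal/mol for that change, with eight of ten from -6.3 kcal/mol to -3.8 kcal/mol: this step lies inside that span. What carries over to a next step computed alike is the barrier at M06-2X/def2-TZVP plus the class's median, with an allowance of 1.6 kcal/mol, as an estimate of the barrier at ωB97M-V/def2-TZVP: in the class itself that held for eight of ten or more of the steps. This step's own barriers, 70.4 kcal/mol at M06-2X/def2-TZVP and 66.1 kcal/mol at ωB97M-V/def2-TZVP, differ by 4.3 kcal/mol; adding the median gives 65.0 kcal/mol and leaves 1.1 kcal/mol: within the allowance. This step is one of the 127 steps counted.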